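Take nothing on trust and start at the reactant end of the path, where two separate molecules stand: `c1ccc([C:4]#[N+:3][S-:2])cc1.CS[C:9]#[C:8]C>>CS[c:9]1[s:2][n:3][c:4](-c2ccccc2)[c:8]1C`.

As drawn, from left to right, this step is a 1,3-dipolar cycloaddition of a nitrile sulfide to an alkyne.

Read the left-hand molecule atom by atom, `[S-:2][N+:3]#[C:4]c1ccccc1`: a phenyl ring carries C4, C4 is triply bonded to N3, and N3 carries S2, with a positive charge drawn on N3 and a negative charge on S2. The other molecule, `C[C:8]#[C:9]SC`, has C8 and C9 joined by a triple bond, a methyl group on C8 and a methylthio group on C9. Two bonds form, C4-C8 and S2-C9. C4-N3 and C8-C9, both drawn as triple bonds on the left of the arrow, are drawn as bonds of a ring on the right. The drawn product, `CS[c:9]1[s:2][n:3][c:4](-c2ccccc2)[c:8]1C`, has a five-membered ring of one sulfur, one nitrogen and three carbons. In that drawing S2 is bonded to N3 and C9, C4 is bonded to N3, C8 and the phenyl ring, C8 keeps the methyl group and C9 keeps the methylthio group. The drawing leaves open how high the path climbs.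

Two conventions come in here. Energies are given in electronic energy at B3LYP-D3(BJ)/def2-SVP in the gas phase and a barrier is counted from the complex of the two partners, unless something else is named. Bond orders are Wiberg bond orders in the IAO basis.

Where does the transition state lie? 24% of the stretch of the path in which the bonds change lies before the transition state. How far have the bond changes come by that place? Judged by how far the bond changes have come at the transition state, 19% on average (under 40% early, over 60% late), the transition state is early; the per cent of the stretch says where it lies on the way, which is another measure. Which distances and bond orders do C4-C8 and S2-C9 show at that place? At 24% of the stretch of the path in which the bonds change, the electronic energy at B3LYP-D3(BJ)/def2-SVP in the gas phase is 16.4 kcal/mol above the complex of the two partners, with C4-C8 at 2.30 Å (bond order 0.24), S2-C9 at 2.69 Å (0.23).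

How high is the barrier at each of the two levels on offer? The calculation gives a 16.4 kcal/mol barrier in electronic energy above the complex of the two partners at B3LYP-D3(BJ)/def2-SVP in the gas phase. Beside it stands an 18.3 kcal/mol barrier in electronic energy above the complex of the two partners at ωB97M-V/def2-TZVP//B3LYP-D3(BJ)/def2-SVP in the gas phase. The path has a single stage.

Where do C4-C8 and S2-C9 stand near the close of the stretch, and what is the energy there? At 97% of the stretch of the path in which the bonds change, the electronic energy at B3LYP-D3(BJ)/def2-SVP in the gas phase is 49.8 kcal/mol below the complex of the two partners, with C4-C8 at 1.47 Å (bond order 1.16), S2-C9 at 1.89 Å (1.05). From the point at 97% of that stretch the energy has 20.0 kcal/mol yet to fall to the minimum at the product end of the path. The step as a whole comes to a -69.8 kcal/mol reaction energy in electronic energy between the minima at the two ends of the path at B3LYP-D3(BJ)/def2-SVP in the gas phase. B3LYP-D3(BJ)/def2-SVP puts this step's reaction energy too high: on the same geometries ωB97M-V/def2-TZVP gives -78.4 kcal/mol.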